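Faced with `N(C(c1nccc[c:2]1[O-:3])=O)Cc1ccc(F)cc1.[CH3:8][Cl:9]>>c1cc(ccc1F)CNC(=O)c1nccc[c:2]1[O:3][CH3:8].[Cl-:9]`, the forecaster pictured O3 attacking C8 from the back side. The change drawn is a halide displacement at carbon by an aryloxide.

In the reactant the negative charge is drawn on O3, which stands on ring carbon C2 of a pyridine, next to the ring carbon that bears the amide. The amide nitrogen carries a benzyl group with fluorine on its ring, and C8 is a plain methyl carbon bearing Cl9. As drawn, O3-C8 forms and C8-Cl9 breaks.

The forecaster judged this oxygen a much weaker attacker than a simple alkoxide. It reasoned that the charge on O3 should spread into the pyridine ring and into the amide carbonyl. The forecaster expected the ring nitrogen to pull density away from the oxygen. The forecaster assumed a strong internal contact between the amide hydrogen and O3. That contact would have to weaken partly at the transition state, and this should cost energy. The methyl carbon was thought to be easy to reach, so that little should be added from that side. The forecaster reasoned that a plain phenoxide should serve as the reference. The extra stabilisation here should then raise the barrier above that reference.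

The forecaster expected a reaction only moderately exothermic. With so stabilised an oxide, the transition state should be somewhat late compared with that of a strong alkoxide. It expected C8-Cl9 to stretch at the transition state and O3-C8 to stay longer there than in the product.

OrbMol v2 (a neural network potential) yielded the energies and structures. Numbers mean gas-phase free energy (1 atm, 298 K, low modes treated after Grimme), measured from the complex of the two partners, if nothing else is said.

The calculation gives this step a barrier of 19.7 kcal/mol. The blind forecast of 23.0 kcal/mol for the barrier came out 3.3 kcal/mol too high. The barrier comes from one starting conformer.

Next, the bonds. GFN2-xTB provided both the charges and the Wiberg bond orders. The saddle point has O3-C8-Cl9 at 178° in the transition structure. Its two reacting bonds carry an O3-C8 bond order of 0.38 at the saddle point and a C8-Cl9 bond order of 0.50. The bond from the ring to that oxygen shows a C2-O3 bond order of 1.39.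

For the leaving chlorine, the optimised structures have C8-Cl9 at 1.81 Å at the path's start and C8-Cl9 at 2.23 Å at the saddle. The forecast of 2.17 Å for C8-Cl9 proved 0.06 Å too short.

On the oxygen side, the computed geometries give an O3-C8 length of 1.43 Å at the path's end and O3-C8 at 1.99 Å in the transition state. The forecast of 1.92 Å for O3-C8 turned out 0.07 Å too short. The potential imitates ωB97M-V/def2-TZVPD.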